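Reading the step `O=C1CC[N+:9](=[CH2:4])[N-:5]1.Fc1cc(F)cc([C:6]#[CH:3])c1>>O=C1CC[N:9]2[CH2:4][CH:3]=[C:6](c3cc(F)cc(F)c3)[N:5]12` from the left, C4 is a methylene end with two hydrogens, doubly bonded to the ring nitrogen N9, which bears a formal positive charge. The neighbouring ring nitrogen N5 bears the formal negative charge and is bonded to the carbonyl carbon. On the alkyne, C3 is the terminal carbon with its hydrogen, and C6 carries the difluorophenyl ring. The new bonds C4-C3 and N5-C6 form, C4-N9 drops to a single bond, and the triple bond C3-C6 is a double bond in the product.

As drawn, from left to right, this step is a 1,3-dipolar cycloaddition of an azomethine imine to an alkyne.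

From these structures the forecaster reasoned that the difluorophenyl group would lower the alkyne's empty orbital. It reasoned that this should help the electron flow from dipole to alkyne. The forecaster thought the carbonyl beside N5 would stabilise the dipole and raise the barrier. It judged that a bare methylene end should still make the dipole very reactive. The forecaster expected a negative reaction energy because two pi bonds should be traded for two sigma bonds and the charge separation of the dipole should be quenched.

The height of the saddle point is the question to settle. The setting, unless another is named: electronic energy, ωB97M-V/def2-TZVP//B3LYP-D3(BJ)/def2-SVP, the gas phase, with a barrier measured from the separated molecules. The calculation finds a barrier that comes to 8.4 kcal/mol above the separated molecules, in electronic energy at ωB97M-V/def2-TZVP//B3LYP-D3(BJ)/def2-SVP in the gas phase. The blind forecast of 15.0 kcal/mol for the barrier in electronic energy above the separated molecules at ωB97M-V/def2-TZVP//B3LYP-D3(BJ)/def2-SVP in the gas phase proved 6.6 kcal/mol too high.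

The kinds of energy can now be taken in turn. With zero-point energy included, the same saddle point has a barrier that comes to 9.2 kcal/mol above the separated molecules, in electronic energy with zero-point energy at ωB97M-V/def2-TZVP//B3LYP-D3(BJ)/def2-SVP in the gas phase. Enthalpy yields a barrier that comes to 8.9 kcal/mol above the separated molecules, in enthalpy at ωB97M-V/def2-TZVP//B3LYP-D3(BJ)/def2-SVP in the gas phase. Free energy comes next, with a barrier that comes to 21.2 kcal/mol above the separated molecules, in free energy (harmonic, 1 atm) at ωB97M-V/def2-TZVP//B3LYP-D3(BJ)/def2-SVP in the gas phase. The molar standard state gives a barrier that comes to 19.3 kcal/mol above the separated molecules, in free energy (harmonic, 1 M) at ωB97M-V/def2-TZVP//B3LYP-D3(BJ)/def2-SVP in the gas phase.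

The treatment of low modes after Grimme gives each vibration an entropy between that of a harmonic oscillator and that of a free rotor, the softer the vibration the closer to the rotor, while zero-point energy and enthalpy stay harmonic. This treatment leads to a barrier that comes to 22.6 kcal/mol above the separated molecules, in free energy (low modes after Grimme, 1 atm) at ωB97M-V/def2-TZVP//B3LYP-D3(BJ)/def2-SVP in the gas phase. Its molar counterpart is a barrier that comes to 20.7 kcal/mol above the separated molecules, in free energy (low modes after Grimme, 1 M) at ωB97M-V/def2-TZVP//B3LYP-D3(BJ)/def2-SVP in the gas phase.

A second zero remains, the complex that the two molecules form at the reactant end of the path. From that complex the calculation counts a barrier that comes to 16.8 kcal/mol above the complex of the two partners, in electronic energy at ωB97M-V/def2-TZVP//B3LYP-D3(BJ)/def2-SVP in the gas phase. The enthalpy from this zero is a barrier that comes to 16.0 kcal/mol above the complex of the two partners, in enthalpy at ωB97M-V/def2-TZVP//B3LYP-D3(BJ)/def2-SVP in the gas phase. With the low-mode treatment the same zero carries a barrier that comes to 17.9 kcal/mol above the complex of the two partners, in free energy (low modes after Grimme, 1 atm) at ωB97M-V/def2-TZVP//B3LYP-D3(BJ)/def2-SVP in the gas phase. Counted from the complex of the two partners the barrier in electronic energy at B3LYP-D3(BJ)/def2-SVP in the gas phase is 10.2 kcal/mol higher than counted from the separated molecules. The depth of the complex is no sharp number here: in a double-zeta basis close partners borrow each other's basis functions, and that lowers both the complex and the transition state by a few kcal/mol against the separated molecules.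

The step leads to the fused bicycle `O=C1CCN2CC=C(c3cc(F)cc(F)c3)N12`. The path closes with a reaction energy that comes to -50.1 kcal/mol between the minima at the two ends of the path, in electronic energy at B3LYP-D3(BJ)/def2-SVP in the gas phase. Its companion is a reaction energy that comes to -50.0 kcal/mol between the minima at the two ends of the path, in electronic energy at ωB97M-V/def2-TZVP//B3LYP-D3(BJ)/def2-SVP in the gas phase. The step also yields a reaction energy that comes to -58.4 kcal/mol between the separate, relaxed molecules of the two sides, in electronic energy at ωB97M-V/def2-TZVP//B3LYP-D3(BJ)/def2-SVP in the gas phase. For this last quantity, the blind forecast of -52.0 kcal/mol for the reaction energy in electronic energy between the separate, relaxed molecules of the two sides at ωB97M-V/def2-TZVP//B3LYP-D3(BJ)/def2-SVP in the gas phase proved 6.4 kcal/mol too high.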